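What can be read off the structures before anything is computed? The nitrile oxide `C[C:1]#[N+:3][O-:6]` carries a methyl group on C1. C1 is bonded to N3, which bears the formal positive charge, and N3 is bonded to O6, which bears the formal negative charge. The alkene `CC(=O)O[CH:4]=[C:5](C)C` has a hydrogen and an acetoxy group on C4 and two methyl groups on C5. So each partner offers two reacting ends, and they can be paired in two ways.

Each pairing closes a ring of five atoms. On the methyl-bearing carbon at carbon path, `C[C:1]#[N+:3][O-:6].CC(=O)O[CH:4]=[C:5](C)C>>CC(=O)O[C@@H:4]1[O:6][N:3]=[C:1](C)[C:5]1(C)C`, C1-C5 and O6-C4 form. On the methyl-bearing carbon at oxygen path, `C[C:1]#[N+:3][O-:6].CC(=O)O[CH:4]=[C:5](C)C>>CC(=O)O[C@@H:4]1[C:1](C)=[N:3][O:6][C:5]1(C)C`, C1-C4 and O6-C5 form. The names go by C5, the alkene carbon with the two methyl groups: it ends up bonded to carbon on one path and to oxygen on the other. On both paths C4-C5 drops to a single bond, and C1-N3, drawn triple in the nitrile oxide, is drawn double in the product. The two products differ in one respect that matters to the eye: the acetoxy carbon C4 sits beside the ring oxygen in `CC(=O)O[C@@H:4]1[O:6][N:3]=[C:1](C)[C:5]1(C)C` and beside the ring carbon C1 in `CC(=O)O[C@@H]1C(C)=NOC1(C)C`.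

The drawings alone settle nothing about energy. Two things have to be known: which barrier is the lower, and by how much. Is there any reason to favour one pairing in advance?

The forecaster reasoned that the acetoxy oxygen would push electron density toward C5. It reasoned that the nitrile oxide would be electrophilic at carbon and nucleophilic at oxygen. The forecaster argued that this would match C1 with C5 and O6 with C4. The forecaster assumed that the carbon-carbon bond would form ahead of the carbon-oxygen bond, and that placing it at C5 would bring the barrier down. The forecaster reasoned that building a quaternary centre at C5 would take back part of that advantage, and that the gap between the paths would shrink without closing. The forecaster expected that the methyl-bearing carbon at carbon path would have the lower barrier.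

The level is ωB97M-V/def2-TZVP//B3LYP-D3(BJ)/def2-SVP in the gas phase and the energies are given in electronic energy, unless something else is named; a barrier is counted from the separated molecules. On the order of the two barriers, the blind forecast that the methyl-bearing carbon at carbon path would have the lower barrier does not hold: the barrier in electronic energy above the separated molecules at ωB97M-V/def2-TZVP//B3LYP-D3(BJ)/def2-SVP in the gas phase on the methyl-bearing carbon at oxygen path, 15.0 kcal/mol, is lower than that on the methyl-bearing carbon at carbon path, 17.1 kcal/mol. The blind forecast of 2.0 kcal/mol for the gap by which the methyl-bearing carbon at carbon path would lie below the other, both barriers taken in electronic energy above the separated molecules at ωB97M-V/def2-TZVP//B3LYP-D3(BJ)/def2-SVP in the gas phase, came out 4.1 kcal/mol too large. Stated plainly from the calculation, the barrier in electronic energy above the separated molecules at ωB97M-V/def2-TZVP//B3LYP-D3(BJ)/def2-SVP in the gas phase of the methyl-bearing carbon at carbon path lies 2.1 kcal/mol above that of the methyl-bearing carbon at oxygen path. The methyl-bearing carbon at oxygen path is favoured over the methyl-bearing carbon at carbon path, of the paths computed.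

Two barrier heights give no geometry, so what do the saddle points themselves look like? The distances between the atoms being joined have to be looked at, and the charges on them, and the terms need fixing: by bond order is meant the Wiberg bond order in the IAO basis, by charge the IAO charge, at B3LYP-D3(BJ)/def2-SVP. The optimised structures have C1-C5 at 2.21 Å and O6-C4 at 2.32 Å at the transition state of the methyl-bearing carbon at carbon path, and C1-C4 at 2.20 Å and O6-C5 at 2.31 Å at the transition state of the methyl-bearing carbon at oxygen path. Where on the path does that place them? The transition state is early in both paths.

Do the two ends of the nitrile oxide tell the paths apart? The two paths are about the same in the charge on C1 and the charge on O6, all at the transition state. What, then, of the alkene carbons, which swap partners between the paths? The carbon meeting C1 is C5 with a charge of -0.02 e at the transition state of the methyl-bearing carbon at carbon path, and the carbon meeting O6 is C4 with a charge of 0.07 e. The other path has C4 with a charge of -0.01 e at the transition state of the methyl-bearing carbon at oxygen path and C5 with a charge of 0.07 e.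

A sceptic still has two checks to make: one on the products, one on the method. For the products, in the calculation, the reaction energy in electronic energy between the separate, relaxed molecules of the two sides at ωB97M-V/def2-TZVP//B3LYP-D3(BJ)/def2-SVP in the gas phase on the methyl-bearing carbon at carbon path, -52.6 kcal/mol, is lower than that on the methyl-bearing carbon at oxygen path, -51.0 kcal/mol. And how far does the order of the barriers hang on the method? Computed once more, the barrier in electronic energy above the separated molecules at B3LYP-D3(BJ)/def2-SVP in the gas phase on the methyl-bearing carbon at carbon path, 12.6 kcal/mol, is higher than that on the methyl-bearing carbon at oxygen path, 10.5 kcal/mol.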